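Take the bonds to be made and broken in `CC(C)(C)[C:2]1=[CH:4][N:8](C)[C:6](=[O:3])[C:5]1=O>>CC(C)(C)[C:2](/[CH:4]=[N:8]/C)=[C:5]=O.[C-:6]#[O+:3]`: you have two to break, N8-C6 and C6-C5. No bond forms between atoms that start apart. What, then, does the drawing ask of the other atoms? Count the ring first: it has five atoms, N8, C4, C2, C5 and C6, with a methyl group on N8, a tert-butyl group on C2 and an oxygen on each of C5 and C6. C6 leaves with O3 as carbon monoxide, and C6-O3 ends as the triple bond of that molecule. N8-C4 rises to a double bond. C5-C2 rises to a double bond too, and C2-C4 drops to a single bond. The step drawn here, read from left to right, is a loss of carbon monoxide from a pyrrole-2,3-dione to an imidoylketene.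

The saddle point and the minima on both sides were optimised at B3LYP-D3(BJ)/def2-SVP, in the gas phase. Every other level you meet here is a single point on those structures. So what is open? How high is this saddle point above the reactant, and how far does that number differ from level to level? And what separates the two sides of the reaction?

Unless something else is named, barriers are counted from the reactant at its lowest located minimum and given in electronic energy, in the gas phase, at B3LYP-D3(BJ)/def2-SVP.

Let us take the shifts before the barriers. What does the first of the other levels do? There, from B3LYP-D3(BJ)/def2-SVP to M06-2X/6-311+G(d,p)//B3LYP-D3(BJ)/def2-SVP the barrier, counted from the reactant at its lowest located minimum, falls by 2.2 kcal/mol; both barriers are in electronic energy in the gas phase. Now change the functional again and look at the second one: from B3LYP-D3(BJ)/def2-SVP to ωB97X-D/def2-SVP//B3LYP-D3(BJ)/def2-SVP the barrier, counted from the reactant at its lowest located minimum, rises by 7.1 kcal/mol; both barriers are in electronic energy in the gas phase. The third level keeps that functional and changes the basis set. And the result? Here, from B3LYP-D3(BJ)/def2-SVP to ωB97X-D/def2-TZVP//B3LYP-D3(BJ)/def2-SVP the barrier, counted from the reactant at its lowest located minimum, rises by 1.3 kcal/mol; both barriers are in electronic energy in the gas phase.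

Now for the barriers themselves, with the geometry's own level at the head and the other three in the same order as before. In the calculation, the barrier in electronic energy above the reactant at its lowest located minimum in the gas phase, always with the saddle point and the minima on both sides as optimised at B3LYP-D3(BJ)/def2-SVP, comes to 48.6 kcal/mol at B3LYP-D3(BJ)/def2-SVP, 46.4 kcal/mol at M06-2X/6-311+G(d,p), 55.7 kcal/mol at ωB97X-D/def2-SVP and 49.9 kcal/mol at ωB97X-D/def2-TZVP.

Finally, you turn to the two sides of the reaction, with the products apart from each other. Between them the calculation places a 39.6 kcal/mol reaction energy in electronic energy between the separate, relaxed molecules of the two sides at B3LYP-D3(BJ)/def2-SVP in the gas phase. Take the levels in the same order. Next comes a 30.0 kcal/mol reaction energy in electronic energy between the separate, relaxed molecules of the two sides at M06-2X/6-311+G(d,p)//B3LYP-D3(BJ)/def2-SVP in the gas phase. After that you have a 42.8 kcal/mol reaction energy in electronic energy between the separate, relaxed molecules of the two sides at ωB97X-D/def2-SVP//B3LYP-D3(BJ)/def2-SVP in the gas phase. The fourth level gives a 33.3 kcal/mol reaction energy in electronic energy between the separate, relaxed molecules of the two sides at ωB97X-D/def2-TZVP//B3LYP-D3(BJ)/def2-SVP in the gas phase.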